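`C/[N:7]=[N+:4](\C)[N-:5]c1c(F)c(F)c(F)c(F)c1F.FC(F)(F)[C:8]#[CH:1]`

Look at the labelled atoms before anything else, and note what each one carries. N7 bears a methyl group, N4 bears a second methyl group, and N5 bears the pentafluorophenyl ring; on the other partner, C8 bears the trifluoromethyl group and C1 bears a hydrogen. Here is the whole step: `C/[N:7]=[N+:4](\C)[N-:5]c1c(F)c(F)c(F)c(F)c1F.FC(F)(F)[C:8]#[CH:1]>>C[N:7]1[N:4](C)[N:5](c2c(F)c(F)c(F)c(F)c2F)[CH:1]=[C:8]1C(F)(F)F`. As drawn, from left to right, this step is a 1,3-dipolar cycloaddition of an azimine to an alkyne. What must happen? The bonds N7-C8 and N5-C1 form. The product holds a ring of five atoms.

What would you predict from the structures alone? The forecaster reasoned that the trifluoromethyl group on C8 would leave the alkyne strongly electron-poor. It reasoned that the filled orbital of the dipole should meet the empty orbital of the alkyne. The pentafluorophenyl group should damp the nucleophilicity of N5 and should raise the barrier somewhat. The forecaster judged that the activated alkyne and its open terminal position would work against that. The forecaster argued that two strong nitrogen-carbon bonds would form at the expense of one pi bond of the alkyne and the pi system of the dipole. It thought that the lost delocalization of the azimine and the lost aryl stabilization of the anionic charge should cost something. The forecaster concluded that the step should release energy.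

How high is the barrier, then? For what follows, energies are given in electronic energy at ωB97M-V/def2-TZVP//B3LYP-D3(BJ)/def2-SVP in the gas phase, unless something else is named, and a barrier is counted from the separated molecules. The calculation finds an 11.8 kcal/mol barrier in electronic energy above the separated molecules at ωB97M-V/def2-TZVP//B3LYP-D3(BJ)/def2-SVP in the gas phase. On the height of this climb, the blind forecast of 13.0 kcal/mol for the barrier in electronic energy above the separated molecules at ωB97M-V/def2-TZVP//B3LYP-D3(BJ)/def2-SVP in the gas phase came out 1.2 kcal/mol too high, which counts as a hit.

Now change the kind of energy. Go one rung on, and you meet a 12.9 kcal/mol barrier in electronic energy with zero-point energy above the separated molecules at ωB97M-V/def2-TZVP//B3LYP-D3(BJ)/def2-SVP in the gas phase. Enthalpy is the next rung, with a 12.3 kcal/mol barrier in enthalpy above the separated molecules at ωB97M-V/def2-TZVP//B3LYP-D3(BJ)/def2-SVP in the gas phase. What about free energy? Here you find a 26.0 kcal/mol barrier in free energy (harmonic, 1 atm) above the separated molecules at ωB97M-V/def2-TZVP//B3LYP-D3(BJ)/def2-SVP in the gas phase. Grimme's treatment of low modes gives each vibration an entropy between that of a harmonic oscillator and that of a free rotor, the softer the vibration the closer to the rotor, while zero-point energy and enthalpy stay harmonic. That treatment brings a 26.8 kcal/mol barrier in free energy (low modes after Grimme, 1 atm) above the separated molecules at ωB97M-V/def2-TZVP//B3LYP-D3(BJ)/def2-SVP in the gas phase. Now change the standard state. The harmonic treatment then gives a 24.1 kcal/mol barrier in free energy (harmonic, 1 M) above the separated molecules at ωB97M-V/def2-TZVP//B3LYP-D3(BJ)/def2-SVP in the gas phase. The low-mode treatment gives a 24.9 kcal/mol barrier in free energy (low modes after Grimme, 1 M) above the separated molecules at ωB97M-V/def2-TZVP//B3LYP-D3(BJ)/def2-SVP in the gas phase.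

From where do you count? A second starting point yields an 18.0 kcal/mol barrier in electronic energy above the complex of the two partners at ωB97M-V/def2-TZVP//B3LYP-D3(BJ)/def2-SVP in the gas phase. In free energy, the same start gives a 21.1 kcal/mol barrier in free energy (harmonic, 1 atm) above the complex of the two partners at ωB97M-V/def2-TZVP//B3LYP-D3(BJ)/def2-SVP in the gas phase. Counted from the complex of the two partners the barrier in electronic energy at B3LYP-D3(BJ)/def2-SVP in the gas phase is 10.5 kcal/mol higher than counted from the separated molecules. The depth of the complex is no sharp number here: in a double-zeta basis close partners borrow each other's basis functions, and that lowers both the complex and the transition state by a few kcal/mol against the separated molecules.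

Where does the step lead? The step has a -51.0 kcal/mol reaction energy in electronic energy between the minima at the two ends of the path at ωB97M-V/def2-TZVP//B3LYP-D3(BJ)/def2-SVP in the gas phase. It also shows a -49.5 kcal/mol reaction energy in electronic energy between the minima at the two ends of the path at B3LYP-D3(BJ)/def2-SVP in the gas phase. The two sides show a -57.3 kcal/mol reaction energy in electronic energy between the separate, relaxed molecules of the two sides at ωB97M-V/def2-TZVP//B3LYP-D3(BJ)/def2-SVP in the gas phase. The blind forecast of -45.0 kcal/mol for the reaction energy in electronic energy between the separate, relaxed molecules of the two sides at ωB97M-V/def2-TZVP//B3LYP-D3(BJ)/def2-SVP in the gas phase came out 12.3 kcal/mol too high.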